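Exam question: trace the step `C1CC[S:2]CC1.C1CC1[CH2:5][Cl:7]>>C1CC[S+:2]([CH2:5]C2CC2)CC1.[Cl-:7]` along its path from the reactant end to the product end, and state how high its barrier stands and where its transition state lies.

At the reactant end, every bond is as drawn on the left. `C1CC[S:2]CC1` is a six-membered ring of five carbon atoms and one sulfur atom. That sulfur is S2, bonded to two ring carbons and neutral. `C1CC1[CH2:5][Cl:7]` holds a three-membered ring of carbon atoms. A methylene group, C5, is attached to that ring and carries the chlorine atom Cl7. S2 and C5 share no bond at this end, and C5-Cl7 is a single bond.

On the right stand `C1CC[S+:2]([CH2:5]C2CC2)CC1` and `[Cl-:7]`. S2 now has three carbon neighbours and a positive charge, and Cl7 stands alone as an anion. Two neutral molecules on the left thus become a cation and an anion on the right. The step drawn here, read from left to right, is a bimolecular alkylation of a sulfide by an alkyl halide to a sulfonium salt. Both rings are drawn unchanged across the arrow. The two bonds that change meet at C5: S2-C5 forms and C5-Cl7 breaks.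

Two conventions apply to the numbers on this path. In what comes, barriers are counted from the complex of the two partners; unless something else is named they are given in electronic energy, in a conductor-like polarizable continuum model of acetonitrile, at B3LYP-D3(BJ)/ma-def2-SVP (with p functions on hydrogen); the geometries were optimised in that medium too. Throughout, by bond order is meant the Wiberg bond order in the IAO basis. Along the path the bonds change in one stage.

The atoms to watch are S2 and Cl7, each seen from C5: 24% into the stretch of the path in which the bonds change, the electronic energy at B3LYP-D3(BJ)/ma-def2-SVP (with p functions on hydrogen) in a conductor-like polarizable continuum model of acetonitrile stands at 10.9 kcal/mol above the complex of the two partners; S2-C5 is 2.89 Å long (bond order 0.11), C5-Cl7 is 2.24 Å long (0.61).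

Where does the transition state lie? The transition state comes at 45% of the stretch of the path in which the bonds change. How far have S2-C5 and C5-Cl7 changed at that transition state? The two forming and breaking bonds have made 47% of their change in bond order at the transition state, on average: by that measure (under 40% early, over 60% late) it is central; where it lies on the way, in per cent of the stretch, is another measure. How high is it? In the calculation the climb comes out as a 13.4 kcal/mol barrier in electronic energy above the complex of the two partners at B3LYP-D3(BJ)/ma-def2-SVP (with p functions on hydrogen) in a conductor-like polarizable continuum model of acetonitrile, and right beside it stands a 22.4 kcal/mol barrier in electronic energy above the complex of the two partners at ωB97M-V/def2-TZVP//B3LYP-D3(BJ)/ma-def2-SVP (with p functions on hydrogen) in a conductor-like polarizable continuum model of acetonitrile.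

Beyond the transition state, the atoms to watch are again S2 and Cl7, seen from C5: 99% into the stretch of the path in which the bonds change, the electronic energy at B3LYP-D3(BJ)/ma-def2-SVP (with p functions on hydrogen) in a conductor-like polarizable continuum model of acetonitrile stands at 0.3 kcal/mol below the complex of the two partners; S2-C5 is 2.00 Å long (bond order 0.86), C5-Cl7 is 3.09 Å long (0.03). At 99% of that stretch the path is not yet at its end: the energy there lies 10.0 kcal/mol above the minimum at the product end of the path. The calculation gives a reaction energy of -10.3 kcal/mol in electronic energy between the minima at the two ends of the path at B3LYP-D3(BJ)/ma-def2-SVP (with p functions on hydrogen) in a conductor-like polarizable continuum model of acetonitrile.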